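`C/[N:9]=[C:7](C)\[C:8](N)=[N:5]/C`

Four atoms carry every change in this step: N9, C7, C8 and N5, and at the saddle point these reacting atoms form a ring of four. The open chain `C/[N:9]=[C:7](C)\[C:8](N)=[N:5]/C` has N9 doubly bonded to C7, C7 singly bonded to C8, and C8 doubly bonded to N5. Each nitrogen bears a methyl group, C7 a methyl group and C8 an amino group. In the product `C[n:9]1[n:5](C)[c:8](N)[c:7]1C` the two nitrogen atoms are joined to each other, so N5-N9 forms. C7-N9 drops to a single bond, C8-N5 drops to a single bond, and C8-C7 rises to a double bond. The whole step is written `C/[N:9]=[C:7](C)\[C:8](N)=[N:5]/C>>C[n:9]1[n:5](C)[c:8](N)[c:7]1C`.

What has to be known before any energy is quoted? One must know what kind of energy it is, where it was obtained and from which point it is counted. The convention is this: unless something else is named, an energy here is an electronic energy at B3LYP-D3(BJ)/def2-SVP in the gas phase, and a barrier is counted from the minimum at the reactant end of the path. The saddle point and the minima on both sides of it were optimised at B3LYP-D3(BJ)/def2-SVP, and every other level named below is a single point on those structures.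

How high is the climb to the saddle point, and how does the number read at each level? For this ring closure, on the geometries optimised at B3LYP-D3(BJ)/def2-SVP, the saddle point's and those of the minima on both sides, the barrier in electronic energy above the minimum at the reactant end of the path in the gas phase comes to 77.9 kcal/mol at B3LYP-D3(BJ)/def2-SVP, 77.6 kcal/mol at B3LYP/def2-SVP and 82.1 kcal/mol at ωB97M-V/def2-TZVP.

A sceptic then asks what the step costs from end to end. At the level of the geometries the closure has a reaction energy of 40.7 kcal/mol in electronic energy between the minima at the two ends of the path at B3LYP-D3(BJ)/def2-SVP in the gas phase. The same functional taken alone gives a reaction energy of 39.3 kcal/mol in electronic energy between the minima at the two ends of the path at B3LYP/def2-SVP//B3LYP-D3(BJ)/def2-SVP in the gas phase. The third level yields a reaction energy of 39.8 kcal/mol in electronic energy between the minima at the two ends of the path at ωB97M-V/def2-TZVP//B3LYP-D3(BJ)/def2-SVP in the gas phase.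

What remains is the size and direction of each shift of the barrier against the level of the geometries. For the first of the single points, set against B3LYP-D3(BJ)/def2-SVP, B3LYP/def2-SVP//B3LYP-D3(BJ)/def2-SVP moves the barrier, counted from the minimum at the reactant end of the path, by 0.4 kcal/mol, which counts as about the same, both in electronic energy in the gas phase. For the second, set against B3LYP-D3(BJ)/def2-SVP, ωB97M-V/def2-TZVP//B3LYP-D3(BJ)/def2-SVP raises the barrier, counted from the minimum at the reactant end of the path, by 4.2 kcal/mol, both in electronic energy in the gas phase.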